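Note to self, on a substituted sulfone ring. The forecaster could see the structures, the bonds that change, the level and the medium, and it could see no number from the calculation. The step as drawn: `O=C[C:6]1=[CH:2][C@@H:3](c2ccccc2)[S:4](=O)(=O)[CH2:7]1>>O=C[C:6](/[CH:2]=[CH:3]/c1ccccc1)=[CH2:7].O=[S:4]=O`.

The step drawn here, read from left to right, is a cheletropic loss of sulfur dioxide from a 3-sulfolene to a diene.

Reading the drawing: the ring holds five atoms, C6, C2, C3, S4 and C7. S4 carries two oxygens. C3 carries the phenyl group and a hydrogen, C6 carries the formyl group, and C7 is a methylene. The ring double bond sits between C6 and C2. On the way to the products, C3-S4 and C7-S4 break. C2-C6 drops to a single bond. C3-C2 rises to a double bond, and so does C6-C7. That leaves a diene with the phenyl group on C3 and the formyl group on C6, plus sulfur dioxide.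

The forecaster reasoned that the phenyl group should stabilize C3 as its bond to sulfur stretched. It reasoned that the formyl group should make the ring alkene electron-poor and help the sulfur group depart. The forecaster concluded that both effects would lower the barrier relative to an unsubstituted sulfolene. From this it guessed a single figure for the barrier. The forecaster judged that C3-S4 would be the weaker bond and would gain more stabilization on stretching. It expected C3-S4 to end up noticeably longer at the transition state than C7-S4, and it guessed a length for each. The forecaster thought that both bonds would be only partly broken and the diene only partly formed. It concluded that the transition state should sit neither early nor late.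

Now the calculation. The level is ωB97M-V/def2-TZVP//B3LYP-D3(BJ)/def2-SVP in the gas phase and the energies are given in free energy (harmonic, 1 M), unless something else is named; a barrier is counted from the minimum at the reactant end of the path. The saddle point has a single imaginary frequency of 208i cm-1. The climb to this saddle point is a barrier of 24.9 kcal/mol in free energy (harmonic, 1 M) above the minimum at the reactant end of the path at ωB97M-V/def2-TZVP//B3LYP-D3(BJ)/def2-SVP in the gas phase. The blind forecast of 29.0 kcal/mol for the barrier in free energy (harmonic, 1 M) above the minimum at the reactant end of the path at ωB97M-V/def2-TZVP//B3LYP-D3(BJ)/def2-SVP in the gas phase came out 4.1 kcal/mol too high. For the whole step there stands a reaction energy in free energy (harmonic, 1 M) between the minima at the two ends of the path at ωB97M-V/def2-TZVP//B3LYP-D3(BJ)/def2-SVP in the gas phase that comes to 1.5 kcal/mol.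

On to the geometry. At the phenyl-bearing carbon the path runs from C3-S4 measuring 1.89 Å at the reactant end of the path to C3-S4 measuring 2.49 Å at the transition state. The forecast of 2.55 Å for C3-S4 came out 0.06 Å too long, which counts as a hit. The methylene end runs from C7-S4 measuring 1.85 Å at the reactant end of the path to C7-S4 measuring 2.11 Å at the transition state. The forecast of 2.25 Å for C7-S4 came out 0.14 Å too long, which counts as a hit.

Bonding comes next. The charges are IAO charges and the bond orders are of Wiberg's kind, in the IAO basis, at B3LYP-D3(BJ)/def2-SVP. The two breaking bonds carry a bond order of 0.25 for C3-S4 at the transition state and a bond order of 0.48 for C7-S4. Along the carbon chain the calculation has a bond order of 1.36 for C3-C2, a bond order of 1.24 for C6-C7 and a bond order of 1.46 for C2-C6. For sulfur the path has S4 with a charge of 1.89 e at the reactant end of the path and S4 with a charge of 1.54 e at the transition state. The phenyl-bearing end has C3 with a charge of -0.28 e at the reactant end of the path and C3 with a charge of -0.14 e at the transition state. The methylene end has C7 with a charge of -0.45 e at the reactant end of the path and C7 with a charge of -0.36 e at the transition state.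

How far have the bonds come? C3-S4 stands at 65% of its change in bond order, and C7-S4 stands at 36% of its change in bond order. Of the stretching of the two breaking bonds in the imaginary mode, C3-S4 makes up 35%, and of the stretching of the two breaking bonds in the imaginary mode, C7-S4 makes up 65%. The overall measure is a synchronicity of 0.71 at the transition state. The two breaking bonds have made 50% of their change in bond order on average at the transition state. The blind forecast that the transition state would be central holds: this is a central transition state.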